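Let us start with what is on the board. The reactant `Nc1cnc[n:6][cH:8]1` is a six-membered ring with two ring nitrogens and an amino group hanging off one carbon. That carbon is the direct neighbour of C8, and C8 carries the hydrogen H8. On its other side C8 is bonded to the ring nitrogen N6, which has no hydrogen in the reactant. In the product `Nc1cnc[nH+:6][c-:8]1` the hydrogen sits on N6, which is now drawn with a positive formal charge, and C8 is drawn with a negative one. So the bookkeeping is short: C8-H8 breaks and N6-H8 forms, and the hydrogen moves between two atoms that are themselves bonded to each other.

What would one say from the drawing alone? The forecaster reasoned that a hydrogen hopping between adjacent ring atoms would have to bridge them at an acute angle, with poor overlap on both sides. It expected the climb to be among the steepest for a simple unimolecular step. The forecaster judged the charge-separated product to be costly, and it reasoned that this cost should push the saddle point toward the product side. The forecaster concluded that the bond from carbon to hydrogen would stretch before the bond from nitrogen to hydrogen took shape, so the transition state was expected to be late. It pictured a single saddle point, so that the path would run in one stage.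

Now we walk the path, and we need two conventions. For the energies, barriers are counted from the minimum at the reactant end of the path; unless something else is named they are given in electronic energy, in the gas phase, at B3LYP-D3(BJ)/def2-SVP. For the bonding, bond orders are Wiberg bond orders in the IAO basis and charges are IAO charges.

We begin close to the reactant end and look at where H8 stands between its two partners: at 19% of the stretch of the path in which the bonds change the electronic energy at B3LYP-D3(BJ)/def2-SVP in the gas phase is 70.5 kcal/mol above the minimum at the reactant end of the path, with N6-H8 at 1.38 Å (bond order 0.13), C8-H8 at 1.20 Å (0.75).

What to look at next is the top itself, and how much it costs to get there. At the saddle point we have a barrier in electronic energy above the minimum at the reactant end of the path at B3LYP-D3(BJ)/def2-SVP in the gas phase that comes to 84.7 kcal/mol. Beside it, on the same geometries, stands a barrier in electronic energy above the minimum at the reactant end of the path at ωB97M-V/def2-TZVP//B3LYP-D3(BJ)/def2-SVP in the gas phase that comes to 85.0 kcal/mol. Concerning that height, the blind forecast of 68.0 kcal/mol for the barrier in electronic energy above the minimum at the reactant end of the path at B3LYP-D3(BJ)/def2-SVP in the gas phase was 16.7 kcal/mol too low.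

Where along the stretch does the top sit? Here the transition state comes at 51% of the stretch of the path in which the bonds change. As to its position, the blind forecast that the transition state would be late does not hold: judged by how far the bond changes have come, the transition state is central.

Then the question of sequence between the two bonds to H8. In the calculation, C8-H8 reaches half of its change at 45% of the stretch of the path in which the bonds change, and N6-H8 reaches half of its change at 51% of that stretch. The blind forecast that C8-H8 would change before N6-H8 along the path has the numbers leaning in its favour: they put C8-H8 ahead, though not by enough on every measure for a firm call.

And the overall shape of the profile: the forecast that the path would run in one stage holds: the path runs in one stage.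

Finally we go to the product end and ask again where H8 stands and what the energy is there: at 97% of the stretch of the path in which the bonds change the electronic energy at B3LYP-D3(BJ)/def2-SVP in the gas phase is 63.1 kcal/mol above the minimum at the reactant end of the path, with N6-H8 at 1.04 Å (bond order 0.81), C8-H8 at 1.63 Å (0.04).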